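`C/[N+:3]([O-:4])=[CH:7]/c1ccc(F)cc1.FC(F)[C:2]#[CH:6]`

What does exchanging the group on C7 do to the barrier and to the transition state of this ring formation?

The single change is that group: vinyl in one member, 4-fluorophenyl in the other, with every other atom the same. The 4-fluorophenyl member is drawn as `C/[N+:3]([O-:4])=[CH:7]/c1ccc(F)cc1.FC(F)[C:2]#[CH:6]>>C[N:3]1[O:4][C:2](C(F)F)=[CH:6][C@@H:7]1c1ccc(F)cc1`, and the vinyl member as `C=C/[CH:7]=[N+:3](/C)[O-:4].FC(F)[C:2]#[CH:6]>>C=C[C@@H:7]1[N:3](C)[O:4][C:2](C(F)F)=[CH:6]1`. In both, C7 is double-bonded to N3, which carries a formal positive charge, a methyl group and O4, the oxygen with the formal negative charge. The partner has a triple bond between C6 and C2, and C2 bears the difluoromethyl group. Two bonds form, C7-C6 and O4-C2, and the product is a five-membered ring in which C7-N3 drops to a single bond and C2 and C6 remain joined by a double bond. The varied group stands directly on C7, an atom that gains a bond. O4 lies two bonds away from C7, through N3.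

Three questions are open. How high is the barrier in each member? How do the two transition states compare at the new bonds? Where does each step end?

Here the level is ωB97M-V/def2-TZVP//B3LYP-D3(BJ)/def2-SVP in the gas phase, energies are told in electronic energy and a barrier is measured from the separated molecules, save where something else is named. Turning to the barrier, from the vinyl member to the 4-fluorophenyl member the barrier in electronic energy above the separated molecules at ωB97M-V/def2-TZVP//B3LYP-D3(BJ)/def2-SVP in the gas phase goes up by 1.1 kcal/mol, from 10.6 kcal/mol to 11.7 kcal/mol.

Now the transition states, one bond at a time. The bond at the changed atom is C7-C6, and the one to ask about next is O4-C2. How long is each, and how far has each come? The bond orders are of Wiberg's kind, in the IAO basis, at B3LYP-D3(BJ)/def2-SVP. For these bonds and for their balance, the two members are about the same in the C7-C6 distance, the O4-C2 distance, the mean share of their change in bond order that the two forming bonds have made and the synchronicity, all at the transition state. As for the place of the saddle point on the path, the transition state is early in both members.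

Where does the step end? The reaction energy in electronic energy between the separate, relaxed molecules of the two sides at ωB97M-V/def2-TZVP//B3LYP-D3(BJ)/def2-SVP in the gas phase for the vinyl member, -48.7 kcal/mol, and that for the 4-fluorophenyl member, -49.4 kcal/mol, are about the same.

Back at the barrier, the barrier in electronic energy above the separated molecules at B3LYP-D3(BJ)/def2-SVP in the gas phase for the vinyl member, 7.1 kcal/mol, and that for the 4-fluorophenyl member, 7.8 kcal/mol, are about the same.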